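`C/[CH:7]=[N:3]\C[CH2:2][O:4]O`

Here is the job, with C2-N3 and C7-O4 to make and C2-O4 to break: `C/[CH:7]=[N:3]\C[CH2:2][O:4]O>>C[CH:7]([N:3]1C[CH2:2]1)[O:4]O`. A carbon-nitrogen bond forms, a carbon-oxygen bond forms, a carbon-oxygen bond breaks and a carbon-nitrogen double bond becomes a single bond: this step and the other members of its class, steps that start from one molecule, taken from a public data set and computed anew, share this pattern of bonds. The class takes in which changing bonds share an atom and leaves out all else in a structure; in size the members go up to 9 non-hydrogen atoms. The starting material is an imine with a hydroperoxide at the end of the chain on nitrogen. C7 is the imine carbon; it carries a methyl group and one hydrogen, and its double bond runs to N3. From N3 the chain runs through an unlabelled methylene to C2, a second methylene. C2 holds O4, the inner oxygen of the hydroperoxide, and the hydroxyl oxygen sits on O4. As drawn, C2 and N3 are one carbon apart, and C7 stands directly on N3. O4 has to leave C2 and land on C7, and N3 takes up C2. C7-N3 drops to a single bond. The new C2-N3 bond closes a three-membered ring of N3, C2 and the unlabelled methylene, an aziridine. C7 now bears the hydroperoxy group beside its methyl group and hydrogen, and N3, as the ring nitrogen, bears C7 as its substituent. Electronic energies in the gas phase, barriers from the minimum at the reactant end of the path; both levels on geometries from B3LYP-D3(BJ)/def2-SVP. This step's barrier is 72.6 kcal/mol at B3LYP/def2-SVP and 71.9 kcal/mol at B3LYP-D3(BJ)/def2-SVP: it moves by -0.7 kcal/mol. Its class, 74 steps computed alike, has a median of -0.4 kcal/mol for that change, with eight of ten from -1.6 kcal/mol to +0.2 kcal/mol: this step lies inside that span. In the median the class hardly moves, by -0.4 kcal/mol: what matters is the allowance; the barrier at B3LYP-D3(BJ)/def2-SVP of a next step computed alike is estimated by its barrier at B3LYP/def2-SVP with the class's median added, give or take 1.2 kcal/mol: in the class itself that held for eight of ten or more of the steps. If nothing is added, this step's barrier at B3LYP/def2-SVP is 0.7 kcal/mol off the one at B3LYP-D3(BJ)/def2-SVP; with the median added the sum reads 72.2 kcal/mol and misses by 0.3 kcal/mol: within the allowance. This step is one of the 74 steps counted.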